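How far along its path does the saddle point of the step `C/C(C1CCC1)=[C:2]1/[CH2:6][C:5](=O)[O:7]1>>CC(C1CCC1)=[C:2]=[O:7].O=[C:5]=[CH2:6]` lie, how does that go with the reaction energy, and does this step go with its class?

The bonds to be made and broken are these: C6-C2 breaks, C5-O7 breaks, C6-C5 rises to a double bond and O7-C2 rises to a double bond. The step drawn here, read from left to right, is a [2+2] cycloreversion of a 4-alkylidene beta-lactone to two ketenes.

All four of these atom pairs are bonded already in the reactant, so the step joins no pair of atoms that stood apart. The reactant, `C/C(=[C:2]1/[CH2:6][C:5](=O)[O:7]1)C1CCC1`, holds a four-membered ring of three carbon atoms and one oxygen atom. Going round that ring, C2 is bonded to C6, C6 to C5, C5 to O7 and O7 to C2. The two bonds that break share no atom, and the two that rise to double bonds share no atom either.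

Each ring atom bears something different. C5 is the carbonyl carbon of the lactone: it carries an unlabelled oxygen outside the ring, joined by a double bond. C6 is a methylene group, with two hydrogen atoms as its only substituents, and it stands between C2 and C5. O7 is the ring oxygen, between C2 and C5, and it carries no substituent. C2 carries the alkylidene group: a double bond outside the ring joins it to an unlabelled carbon, and that carbon bears a methyl group and a cyclobutyl group.

Cutting C6-C2 and C5-O7 opens the ring into two fragments. One fragment holds C2 and O7. C2 keeps its double bond to the carbon with the methyl and cyclobutyl groups, and O7-C2 rises to a double bond, which gives the ketene `CC(C1CCC1)=[C:2]=[O:7]`. The other fragment holds C5 and C6. C5 keeps its unlabelled oxygen, and C6-C5 rises to a double bond, which gives the ketene `O=[C:5]=[CH2:6]`, with a methylene end. C2 and C5 each end up with two double bonds. The methyl and cyclobutyl groups leave with C2 and O7, while the fragment of C5 and C6 carries hydrogen atoms and the carbonyl oxygen.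

How far a bond has come means the share that it has made of its change in Wiberg bond order between the path's two ends; energies are electronic, at B3LYP-D3(BJ)/def2-SVP, in the gas phase, counted from the minimum at the reactant end of the path. The step has a barrier of 51.5 kcal/mol and a reaction energy of +24.5 kcal/mol. The saddle point in numbers: C6-C2 1.64 Å (bond order 0.73) and C5-O7 2.46 Å (bond order 0.15). There the two breaking bonds have come 56% of their way on the mean; in its class, 53 steps computed alike, the median is 57% and eight of ten lie between 54% and 62%: this step lies inside that span. Of these steps the half with a reaction energy of +24.5 kcal/mol or under has its saddle points at a median of 60%, the other half at 56%: in this class the bonds have come further at the saddle points of the less uphill steps; this step is of the less uphill half. Beside two other classes computed alike, from the most downhill on, each with its median reaction energy and the median of how far the bonds have come at its saddle points: 169 steps of the kind a retro-Diels-Alder loss of carbon dioxide from the bicyclic adduct of a 2-pyrone and an alkyne: -53.1 kcal/mol, 39%; 126 steps of the kind a Chapman rearrangement: -18.7 kcal/mol, 46%; this step's own class, 53 steps: +24.5 kcal/mol, 57%. Over the steps of this step's class the bond in C6-C2's place is the further along at the saddle point in 0 of every 100, the one in C5-O7's place in 98; in 2 the two are level or no call can be made; in this step C5-O7 is the further along. Within 5 points of the median of this step's class: there lie eight of ten or more of its steps, and so much a next step of the class has to allow for.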